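Take a look at the step in front of you: `C/[N:6]=[C:8](C)/[N:7]=[CH:3]/C>>C[N:6]1[CH:3](C)[N:7]=[C:8]1C`. Start with what sits on the reacting atoms as drawn. N6 carries a methyl group and is doubly bonded to C8. C8 carries a methyl group of its own and a single bond to N7. N7 carries no substituent: it has a single bond to C8 and a double bond to C3. C3 carries one hydrogen and a methyl group. A class means here the same pattern of bonds that form, break or change their order, between the same elements; its members are steps of two public data sets, computed anew.

What is the reactant, then? It is an open chain of four reacting atoms, running N6, C8, N7, C3, with two carbon-nitrogen double bonds joined by a carbon-nitrogen single bond. Three methyl groups hang on that chain, one each on N6, C8 and C3. You find no ring in it and no formal charge.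

Which bonds have to change? Look at the two ends of the chain, N6 and C3. They link up: C3-N6 forms, and that is the one new bond of the step. Nothing breaks. C3-N7 drops to a single bond. C8-N6 drops to a single bond as well. C8-N7 rises to a double bond. The three methyl groups and the hydrogen on C3 stay on their atoms.

What is new in the product? It holds a ring of four atoms, in the sequence N6, C3, N7, C8. C3 now bears four single bonds, N6 bears three, and the one double bond of the ring joins C8 to N7.

On geometries from B3LYP-D3(BJ)/def2-SVP throughout: electronic energies in the gas phase, with barriers from the minimum at the reactant end of the path. From M06-2X/def2-TZVP to ωB97M-V/def2-TZVP this step's barrier goes from 33.8 kcal/mol to 32.0 kcal/mol: by -1.8 kcal/mol. Eight of ten of the 33 steps of its class computed alike show a move between -2.3 kcal/mol and -1.4 kcal/mol, with a median of -1.9 kcal/mol: this step lies inside that span. What to allow for on a next step of this class computed alike: 0.5 kcal/mol around the barrier at M06-2X/def2-TZVP with the class's median added, as in eight of ten or more of these steps. For this step the sum is 31.9 kcal/mol and the barrier at ωB97M-V/def2-TZVP 32.0 kcal/mol: 0.1 kcal/mol apart, within the allowance; without the median added the miss is 1.8 kcal/mol; this step is itself among the 33 steps counted.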